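Bonds made and broken, by atom label: `c1ccc([C:1]#[N+:5][CH2-:9])cc1.Brc1ccc([C:8]#[CH:2])cc1>>Brc1ccc([C:8]2=[CH:2][C:1](c3ccccc3)=[N:5][CH2:9]2)cc1` calls for C1-C2 and C9-C8 to form, and for no bond to break outright. As drawn, from left to right, this step is a 1,3-dipolar cycloaddition of a nitrile ylide to an alkyne.

The nitrile ylide on the left is a chain of three atoms: C1, N5 and C9. C1 carries a phenyl ring and is the carbon end of a carbon-nitrogen triple bond. The nitrogen of that bond, N5, bears a formal positive charge and is singly bonded to C9. C9 is a methylene end with two hydrogens and a formal negative charge. The two ends of the chain, C1 and C9, are the atoms that take up the new bonds, and N5 gains no new partner.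

The other molecule is a terminal alkyne. C2 is its outer carbon and carries one hydrogen. C8 is its inner carbon and carries a benzene ring, with a bromine on the ring carbon para to the alkyne. Neither the bromine nor the phenyl ring on C1 has a bond on the list of changes.

The labels also say which end goes where. The phenyl-bearing C1 pairs with the hydrogen-bearing C2, and the methylene carbon C9 pairs with the aryl-bearing C8.

The product has a new five-membered ring made of C1, C2, C8, C9 and N5, and it carries no formal charges. C2-C8, a triple bond in the alkyne, is a double bond in this ring. The ylide's carbon-nitrogen triple bond is now a ring imine double bond. C9 is a ring methylene between N5 and C8, and C2 stands between the two aryl-bearing ring carbons, C1 and C8.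

In this class two molecules meet at the saddle point; level, geometries and harmonic frequencies: B3LYP-D3(BJ)/def2-SVP; ideal gases, 298.15 K, 1 atm each; barriers count from the separated molecules. Added here are the changes in zero-point energy and thermal enthalpy and the entropy term, which is minus the temperature times the change in entropy. This reaction's barrier: 4.1 kcal/mol in electronic energy, 15.5 kcal/mol in free energy; the correction is +11.4 kcal/mol. Two molecules become one unit at the saddle point, so free motion turns into vibration: the entropy term alone comes to +11.0 kcal/mol. Four in five of 31 counted reactions of the class show a correction from +11.3 kcal/mol to +13.9 kcal/mol, median +12.4 kcal/mol; here it lies inside that range. A margin of 1.5 kcal/mol around the electronic barrier plus 12.4 kcal/mol took in at least four in five of these reactions: keep it for a further reaction. For this reaction the sum is 16.5 kcal/mol, the computed barrier 15.5 kcal/mol: a gap of 1.0 kcal/mol, inside the margin.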